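The forecaster thought at once of a migrating group. In `C/[CH:8]=[C:2](/N)[C@@H:6](O)[C:7](N)=O` the carboxamide carbon C7 is bonded to C6, the carbon that bears the hydroxyl group. In `C[C@H:8]([C:7](N)=O)/[C:2](N)=[CH:6]\O` it is bonded to C8, the carbon that bears the methyl group. C7-C8 forms and C6-C7 breaks. C2, which bears the amino group, lies between C6 and C8. C2-C8 drops to a single bond and C6-C2 rises to a double bond.

How would the migrating carbon travel? The forecaster reasoned that a shift of a carbon group across three carbons through a four-atom array should be intrinsically hard. It reasoned that the substituents should ease it. The amino group on C2 was expected to support positive charge on the three-carbon unit as the carboxamide loosens, and the carbonyl oxygen was expected to take up negative charge. The hydroxyl group on C6 should, in the forecaster's view, help C7 to depart.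

What lengths would go with that? The forecaster pictured C7 roughly midway between its old and its new partner, and it expected both partial bonds to be long and alike. The breaking bond should be marginally the longer one, the forecaster argued, since C6 was thought to be the better supported site.

Where on the path would the saddle point lie, and how high? The forecaster judged the two sides of the equation to be comparable in stability, so the transition state should be central. It expected that the four-atom array would still make the step costly in spite of the help from the substituents.

Now the calculation, starting with the geometry. The reacting atoms C6, C7, C8 and C2 form a ring of four atoms at the saddle point, and the path runs in one stage. The new bond comes out with a C7-C8 distance of 1.76 Å at the transition state, set against a C7-C8 distance of 1.53 Å at the product end of the path. The blind forecast of 2.20 Å for C7-C8 at the transition state came out 0.44 Å too long.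

The bond that is given up starts from a C6-C7 distance of 1.55 Å at the reactant end of the path. The optimised saddle point has a C6-C7 distance of 1.71 Å at the transition state. On this length, the forecast of 2.25 Å for C6-C7 came out 0.54 Å too long.

How far have the two bonds come? A word on the measures is needed here: bond orders are Wiberg bond orders in the IAO basis and charges are IAO charges, at B3LYP-D3(BJ)/def2-SVP. In these terms the saddle point shows C7-C8 with a bond order of 0.67 at the transition state and C6-C7 with a bond order of 0.70. C7-C8 has covered 69% of the way to its product bond order, while C6-C7 has covered 23% of the way to its product bond order. On average the two forming and breaking bonds stand at 46% of their change in bond order. As to the place of the saddle point on the path, the blind forecast that the transition state would be central holds: the saddle point is central.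

What remains is the height. The convention for the energies is this: unless something else is named, an energy here is an electronic energy at ωB97M-V/def2-TZVP on geometries from B3LYP-D3(BJ)/def2-SVP in the gas phase, and a barrier is counted from the minimum at the reactant end of the path. The two ends of the path are separated by a reaction energy in electronic energy between the minima at the two ends of the path at ωB97M-V/def2-TZVP//B3LYP-D3(BJ)/def2-SVP in the gas phase that comes to 1.5 kcal/mol. For the climb to the four-atom ring the calculation finds a barrier of 60.0 kcal/mol in electronic energy above the minimum at the reactant end of the path at ωB97M-V/def2-TZVP//B3LYP-D3(BJ)/def2-SVP in the gas phase. The blind forecast of 38.0 kcal/mol for the barrier in electronic energy above the minimum at the reactant end of the path at ωB97M-V/def2-TZVP//B3LYP-D3(BJ)/def2-SVP in the gas phase came out 22.0 kcal/mol too low.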